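The question: how far does the barrier of this step differ between two kinds of calculation on one set of geometries, and what is to be allowed for on a next step of its kind? In `NC1C(=O)[O:2][C:8]([CH2:4]O)=[CH:5]1>>NC1C(=O)[O+:2]=[C-:8][CH:5]1[CH2:4]O`, C8 carries a hydroxymethyl group through C4 and is bonded to O2, the ring oxygen of the ester group, while C5 carries one hydrogen and stands next to the ring carbon that bears the amino group. Sorted by what happens to the bonds, this step stands with steps that start from one molecule, from a public data set, recomputed alike, in which likewise a carbon-carbon bond forms, a carbon-carbon bond breaks, a carbon-oxygen single bond becomes a double bond and a carbon-carbon double bond becomes a single bond. Of a structure only the changing bonds, and which of them have an atom in common, decide on membership; 10 non-hydrogen atoms is the largest member's size. The reactant is a lactone: a ring of five atoms holds O2, C8, C5 and two further carbons, and the ring's double bond joins C8 and C5. The hydroxymethyl carbon C4 changes its partner within the ring: C4-C8 breaks and C4-C5 forms, which takes the side chain from one alkene carbon to its neighbour. C8-C5 drops to a single bond, and C8-O2 rises to a double bond. In the product C5 is a saturated ring carbon bearing the hydroxymethyl group and its hydrogen, C8 bears only O2 and C5 and has a formal negative charge, and O2 has a formal positive charge. Both barriers are electronic energies in the gas phase, counted from the minimum at the reactant end of the path, on geometries from B3LYP-D3(BJ)/def2-SVP. The barrier of this step: 76.3 kcal/mol at B3LYP/def2-SVP; 75.7 kcal/mol at B3LYP-D3(BJ)/def2-SVP; the move, -0.6 kcal/mol. For that change the class's median is -0.4 kcal/mol over 73 steps computed alike; eight of ten lie between -0.9 kcal/mol and +0.3 kcal/mol; this step lies inside that span. A small median move, -0.4 kcal/mol: the allowance is what to mind; for a next step of this class computed alike, add the class's median to its barrier at B3LYP/def2-SVP and allow 0.7 kcal/mol either way for the barrier at B3LYP-D3(BJ)/def2-SVP: in the class itself that held for eight of ten or more of the steps. This step's own barriers, 76.3 kcal/mol at B3LYP/def2-SVP and 75.7 kcal/mol at B3LYP-D3(BJ)/def2-SVP, differ by 0.6 kcal/mol; the class's median added gives a sum of 75.9 kcal/mol, 0.2 kcal/mol away: within the allowance. The 73 steps counted include this step.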